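`FC(F)(F)[C:2]1=[CH:9][CH2:6]O[CH2:1]1>>FC(F)(F)[c:2]1[cH:9][cH:6]o[cH:1]1.[H][H]`

`Clc1ccccc1[C:2]1=[CH:9][CH2:6]O[CH2:1]1>>Clc1ccccc1-[c:2]1[cH:9][cH:6]o[cH:1]1.[H][H]`

As drawn, from left to right, either reaction is a loss of dihydrogen from a five-membered ring (a 1,4-elimination across the ring).

The two structures differ at one position, the group on C2: a trifluoromethyl group in the trifluoromethyl member and a 2-chlorophenyl group in the 2-chlorophenyl member. In the 2-chlorophenyl group, the chlorine stands on the ring carbon next to the one bonded to C2. Each reactant is a dihydrofuran: a five-membered ring of four carbons and one oxygen, with one carbon-carbon double bond. That double bond is C2-C9. C9 is bonded to the methylene carbon C6, C6 to the ring oxygen, the oxygen to the methylene carbon C1, and C1 back to C2. H6 stands on C6 and H1 on C1. In both members H6-C6 breaks, C1-H1 breaks, and a new bond H6-H1 forms. Within the ring, C6-C9 rises to a double bond, C2-C1 rises to a double bond, and C9-C2 drops to a single bond. The varied group sits on neither carbon that gives up a hydrogen: C2 is next to C1, and C9 stands between C2 and C6. Each reaction gives dihydrogen and a furan that carries the group on C2.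

The zero of both barriers is the reactant at its lowest located minimum; two barriers that lie 1.0 kcal/mol or less apart count as too close to call; each structure is the one optimised in the gas phase, and the solvent model is laid on it by a single point; electronic energy and the level B3LYP-D3(BJ)/def2-SVP hold for every barrier here. In the gas phase one finds a barrier of 51.8 kcal/mol for the trifluoromethyl member and of 50.4 kcal/mol for the 2-chlorophenyl member, a gap of 1.4 kcal/mol with the 2-chlorophenyl member as the lower. In a conductor-like polarizable continuum model of acetonitrile, the trifluoromethyl member has a barrier of 52.1 kcal/mol and the 2-chlorophenyl member one of 50.7 kcal/mol: the two lie 1.4 kcal/mol apart, and the 2-chlorophenyl member has the lower barrier. With the change of medium the trifluoromethyl member's barrier moves by +0.3 kcal/mol and the 2-chlorophenyl member's by +0.3 kcal/mol: taken as the 2-chlorophenyl member's barrier less the trifluoromethyl member's, the gap is -1.4 kcal/mol before the change and after, no move to the tenth. With 213 pairs of 178 reactions of this class counted, a barrier's move has a median size of 0.6 kcal/mol, a gap's move one of 0.1 kcal/mol, and eight of ten gaps move by no more than 0.2 kcal/mol; of the 60 pairs whose gap is called in the gas phase, the order is kept in the conductor-like model of acetonitrile by 53, turned round by none and too close to call for 7; the count holds this pair too. When a further pair of the class is taken up, the gap in the gas phase stands for the gap in the conductor-like model of acetonitrile, give or take 0.2 kcal/mol in eight cases of ten; a barrier by itself moves by 0.6 kcal/mol in the median, at least twice as far as a gap (0.1 kcal/mol); none of these numbers says how accurate the continuum model is. Here the gap moves by 0.0 kcal/mol and so lies within the 0.2 kcal/mol that eight of ten keep; and the order stands: the lower barrier is the 2-chlorophenyl member's in the gas phase and in the conductor-like model of acetonitrile.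

How often such an estimate holds was counted on some computed cases of the class; for further cases it may hold less often.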